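Which groups sit at the reacting atoms of `CC[C:5]#[N+:2][N-:9]C.CCC[C:3]#[N:6]>>CCC[c:3]1[n:9](C)[n:2][c:5](CC)[n:6]1`? An ethyl group stands on C5, a methyl group on N9 and a propyl group on C3, while N6 bears no group at all.

The step drawn here, read from left to right, is a 1,3-dipolar cycloaddition of a nitrile imine to a nitrile.

What does each molecule bring? The nitrile imine `CC[C:5]#[N+:2][N-:9]C` brings a chain of three reacting atoms: C5, N2 and N9. C5 is joined to N2 by a triple bond, and N2 is joined to N9 by a single bond. The drawing places a positive charge on N2 and a negative charge on N9. The nitrile `CCC[C:3]#[N:6]` brings two reacting atoms, C3 and N6, joined by a triple bond. Its carbon carries the propyl chain, and its nitrogen ends the molecule.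

Which atoms become bonded? The ethyl-bearing carbon C5 meets the nitrile nitrogen N6, and C5-N6 forms. The methyl-bearing nitrogen N9 meets the nitrile carbon C3, and N9-C3 forms. Two bonds form and none breaks, and every atom of both reactants stays in the product.

What happens to the bonds already present? C5-N2 and N6-C3 are triple bonds as drawn in the reactants, and in the product each is a bond of the new ring. N2-N9 still links the same two nitrogens.

What is new in the product? The product `CCC[c:3]1[n:6][c:5](CC)[n:2][n:9]1C` holds a five-membered ring of three nitrogens and two carbons. C5 bears the ethyl group, N9 the methyl group and C3 the propyl group, N2 and N6 bear none, and the formal charges are gone.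

Barriers from the separated molecules, in electronic energy, in the gas phase, on geometries optimised at B3LYP-D3(BJ)/def2-SVP.

The barrier of this step: 3.7 kcal/mol at B3LYP-D3(BJ)/def2-SVP; 6.8 kcal/mol at ωB97M-V/def2-TZVP; the move, +3.1 kcal/mol.

Eight of ten of the 32 steps of its class computed alike show a move between +2.6 kcal/mol and +4.9 kcal/mol, with a median of +3.8 kcal/mol: this step lies inside that span.

A next step of this class computed alike: its barrier at B3LYP-D3(BJ)/def2-SVP plus the class's median, give or take 1.2 kcal/mol, is what to expect at ωB97M-V/def2-TZVP: it held in eight of ten or more of these steps.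

This step's own sum, 7.5 kcal/mol, misses its barrier at ωB97M-V/def2-TZVP by 0.7 kcal/mol: within the allowance; taken as it is, the barrier at B3LYP-D3(BJ)/def2-SVP misses that at ωB97M-V/def2-TZVP by 3.1 kcal/mol; this step is one of the 32 steps counted.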